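`C=C/[CH:6]=[N+:1](/C)[O-:9].CS(=O)(=O)[C:8]#[N:7]`

The bonds to make are C6-N7 and O9-C8, with the labels as in `C=C/[CH:6]=[N+:1](/C)[O-:9].CS(=O)(=O)[C:8]#[N:7]>>C=C[C@H:6]1[N:1](C)[O:9][C:8](S(C)(=O)=O)=[N:7]1`. The step drawn here, read from left to right, is a 1,3-dipolar cycloaddition of a nitrone to a nitrile. None of the drawn bonds is cut outright; the other changes in the drawing are in bond multiplicity. C6-N1, the double bond of the nitrone, drops to a single bond. N7-C8, a triple bond in the nitrile, is a double bond in the product. The left side has two separate molecules. The nitrone is an open chain: C6 carries one hydrogen and a vinyl group, N1 carries a methyl group and a formal plus charge, and O9 carries the formal minus charge. The nitrile is methanesulfonyl cyanide: C8 carries the methylsulfonyl group, and N7 is the terminal atom. The right side has one neutral molecule, with a ring of five atoms running C6, N1, O9, C8, N7. The formal charges of the nitrone are gone. C6 now has four different substituents, namely hydrogen, the vinyl group, N1 and N7, and the product is drawn as a single enantiomer with C6 as its stereocentre.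

Reaction energies are differences between the separate, relaxed molecules of the two sides; one set of geometries, optimised at B3LYP-D3(BJ)/def2-SVP, serves both levels; the energies are electronic, in the gas phase. From M06-2X/def2-TZVP to ωB97M-V/def2-TZVP this step's reaction energy goes from -27.5 kcal/mol to -29.8 kcal/mol; the shift is -2.3 kcal/mol. Within the class, over 67 counted steps, the median shift is -1.9 kcal/mol, with eight of ten between -2.5 kcal/mol and -1.3 kcal/mol; among those counted, this step lies inside that span. As to a further step of the class, the reaction energy at ωB97M-V/def2-TZVP is estimated as the one at M06-2X/def2-TZVP less 1.9 kcal/mol, usually to within 0.6 kcal/mol, that span's farthest reach from its median; what the margin covers is the shift's spread among the counted steps, not the error of either level. Worked on this step, -27.5 kcal/mol less 1.9 kcal/mol makes -29.4 kcal/mol, against -29.8 kcal/mol at ωB97M-V/def2-TZVP; the difference, 0.4 kcal/mol, is inside the margin.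

How often such an estimate holds was counted on some computed cases of the class; for further cases it may hold less often.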